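What can be read off the structure before any energy is asked for? In `CO[C:7]([O:4][C@H:1](C#N)[CH:6]=[CH2:3])=[CH2:9]` the carbon C1 carries a cyano group, the ether oxygen O4 and the vinyl unit made of C6 and C3. On the other side of O4 stands C7, which bears a methoxy group and is doubly bonded to the methylene carbon C9. The six atoms C9, C7, O4, C1, C6 and C3 make up a chain whose two ends can meet. C9-C3 forms and O4-C1 breaks. C7-O4 rises to a double bond, and so does C1-C6. C9-C7 drops to a single bond, likewise C6-C3. The result is `CO[C:7](=[O:4])[CH2:9][CH2:3]/[CH:6]=[CH:1]/C#N`, a methyl ester whose new alkene is joined to the cyano group. At the saddle point the reacting atoms form a ring of six atoms, a chair.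

How high should the climb be? The forecaster reasoned that the methoxy group on C7 would stabilise positive character on the oxygen side and so reduce the barrier relative to a plain allyl vinyl ether. It thought the cyano group on C1 would act both ways, making the breaking bond harder to ionise yet supporting the character developing at C1. For the reaction energy, the forecaster argued that a strong carbonyl group would replace weaker bonding, that the alkene would gain conjugation with the cyano group, and that the starting acetal should be a high-lying species.

Before any value means something, its convention has to be known: what follows is electronic energy at ωB97M-V/def2-TZVP on geometries from B3LYP-D3(BJ)/def2-SVP in the gas phase wherever nothing else is named, with each barrier counted from the reactant at its lowest located minimum. The saddle point then stands at a barrier of 22.7 kcal/mol in electronic energy above the reactant at its lowest located minimum at ωB97M-V/def2-TZVP//B3LYP-D3(BJ)/def2-SVP in the gas phase. On the height of the climb, the blind forecast of 24.0 kcal/mol for the barrier in electronic energy above the reactant at its lowest located minimum at ωB97M-V/def2-TZVP//B3LYP-D3(BJ)/def2-SVP in the gas phase lies 1.3 kcal/mol over the calculated value and counts as a hit. The blind forecast of -31.0 kcal/mol for the reaction energy in electronic energy between the separate, relaxed molecules of the two sides at ωB97M-V/def2-TZVP//B3LYP-D3(BJ)/def2-SVP in the gas phase lies 12.0 kcal/mol over the calculated value.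

Which other values may the same saddle point carry? Zero-point energy is the vibrational energy that a molecule keeps even in its lowest vibrational state. Once it is included, going from electronic energy to electronic energy with zero-point energy at B3LYP-D3(BJ)/def2-SVP in the gas phase lowers the barrier, counted from the reactant at its lowest located minimum, by 1.2 kcal/mol. And the enthalpy? Going from electronic energy to enthalpy at B3LYP-D3(BJ)/def2-SVP in the gas phase lowers the barrier, counted from the reactant at its lowest located minimum, by 1.5 kcal/mol. What does the free energy do? With harmonic frequencies, going from electronic energy to free energy (harmonic, 1 atm) at B3LYP-D3(BJ)/def2-SVP in the gas phase moves the barrier, counted from the reactant at its lowest located minimum, by 0.0 kcal/mol, which counts as about the same. With the other treatment of the low modes, going from electronic energy to free energy (low modes after Grimme, 1 atm) at B3LYP-D3(BJ)/def2-SVP in the gas phase moves the barrier, counted from the reactant at its lowest located minimum, by 0.7 kcal/mol, which counts as about the same. What remains is the standard state, and there the calculation arrives at a barrier of 22.0 kcal/mol in free energy (low modes after Grimme, 1 M) above the reactant at its lowest located minimum at ωB97M-V/def2-TZVP//B3LYP-D3(BJ)/def2-SVP in the gas phase.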